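How high is the barrier for this ring to move? I turn to the drawing. `C1([C:6](=[C:1](O/C1=C\c1c2c(nccc2)[nH]c1)[N:2]1[CH2:7][CH2:4][CH2:8][CH2:5][CH2:3]1)C(=O)OCC)=O` The moving part is the ring that N2 closes through the chain C3-C5-C8-C4-C7. N2 sits on C1, and C1 is double-bonded to C6, which carries the ester. No bond forms or breaks: this is a piperidine ring leaving its chair. The ring carbons all carry two hydrogens and nothing else. Coordinates and energies were produced by a neural network potential named OrbMol v2. Before any numbers, I go back to the forecast made blind from the drawing.

The forecaster began with the plain methylenes C3, C5, C8, C4 and C7 and took most of the cost to be the familiar price of a saturated ring passing out of its chair, with eclipsing torsions around C5-C8 and C8-C4 at the crossing point and a twisted form beyond it. N2 looked unlike an ordinary amine nitrogen to the forecaster, as its lone pair fed through the C1-C6 double bond into the ester and the ring ketone and left it almost flat. That flattened nitrogen, the forecaster reasoned, already put some strain into the chair and softened the torsions around it, making both the barrier and the twisted form slightly cheaper than in cyclohexane. The ester on C6 and the ring oxygen crowded C3 and C7, and the forecaster allowed a twisted ring only a small relief there, as the conjugation had to survive. The distant azaindole arm and its exocyclic alkene seemed to matter little, and with no substituents on the piperidine carbons, no axial preference came into play. The forecaster therefore settled on a barrier just under the cyclohexane value and an end form well above the chair.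

Now I turn to the calculation. The potential was built to copy ωB97M-V in def2-TZVPD. A chair stands at the start and a boat-like form at the end. The scale is gas-phase electronic energy, from the first minimum. I find a saddle point 7.5 kcal/mol above the start. The path began from a single starting conformer. The forecast of 9.8 kcal/mol for the barrier ended up 2.3 kcal/mol too high. The step ends 5.3 kcal/mol above its start. The guess for end minus start, 4.5 kcal/mol, was 0.8 kcal/mol too low. That leaves a return barrier of 2.2 kcal/mol. Then I turn to the geometry. At the top of the barrier the ring's puckering amplitude comes to 0.60 Å; it is 0.57 Å in the chair and 0.74 Å in the boat-like form. At the top of the barrier the departure from flat about C1-N2 comes to about 10°. The sum of the three bond angles at N2 goes from about 360° in the chair to 360° at the top of the barrier and to about 360° in the boat-like form. This is the first leg of a ring inversion; the way on to the other chair was not computed.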